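`O=c1o[cH:6][cH:5][cH:1][cH:3]1.[CH:9]#[CH:8]`

One group differs between the two reactions: the group on C8 of the alkyne is hydrogen in one member and 2-furyl in the other. The hydrogen member is drawn as `O=c1o[cH:6][cH:5][cH:1][cH:3]1.[CH:9]#[CH:8]>>O=C1O[C@H:6]2[CH:5]=[CH:1][C@@H:3]1[CH:9]=[CH:8]2`, and the 2-furyl member as `O=c1o[cH:6][cH:5][cH:1][cH:3]1.c1coc([C:8]#[CH:9])c1>>O=C1O[C@H:6]2[CH:5]=[CH:1][C@@H:3]1[CH:9]=[C:8]2c1ccco1`. The other partner is the same in both, `O=c1[cH:3][cH:1][cH:5][cH:6]o1`, a six-membered ring with one oxygen in it. In each reaction C3-C9 and C6-C8 form. C3 stands next to the carbonyl carbon, and C6 next to the ring oxygen. Across the ring, C3-C1 and C5-C6 drop to single bonds, and C1-C5 rises to a double bond. The alkyne carbons end up joined by the double bond C9-C8 in a bicyclic product. The varied group therefore sits directly on an atom that gains a bond.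

Three questions are open. Does the group on C8 alter the barrier, and by how much? Does it act on C6-C8, the bond at its own carbon, on C3-C9 at the other alkyne carbon, or on both? Where does the step end in each member?

As a convention, unless something else is named, an energy here is an electronic energy at ωB97M-V/def2-TZVP on geometries from B3LYP-D3(BJ)/def2-SVP in the gas phase, and a barrier is counted from the separated molecules. In the calculation, from the hydrogen member to the 2-furyl member the barrier in electronic energy above the separated molecules at ωB97M-V/def2-TZVP//B3LYP-D3(BJ)/def2-SVP in the gas phase goes down by 1.5 kcal/mol, from 23.3 kcal/mol to 21.8 kcal/mol. A second pair of barrier values belongs to the same two reactions: the barrier in electronic energy above the separated molecules at B3LYP-D3(BJ)/def2-SVP in the gas phase for the hydrogen member, 19.6 kcal/mol, is higher than that for the 2-furyl member, 17.5 kcal/mol.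

The transition states come next, and the bond at the substituted carbon is the one to ask about at the outset. In the optimised structures, C6-C8 at the transition state of the hydrogen member, 2.18 Å, is shorter than that bond at the transition state of the 2-furyl member, 2.27 Å. The bond at the other alkyne carbon is then C3-C9, and for it C3-C9 at the transition state of the 2-furyl member, 2.20 Å, is shorter than that bond at the transition state of the hydrogen member, 2.27 Å. Within the hydrogen member, C6-C8 at the transition state of the hydrogen member, 2.18 Å, is shorter than C3-C9, 2.27 Å. Within the 2-furyl member, C3-C9 at the transition state of the 2-furyl member, 2.20 Å, is shorter than C6-C8, 2.27 Å.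

Distances alone leave open how far each bond has come. For that measure, by bond order is meant the Wiberg bond order in the IAO basis, at B3LYP-D3(BJ)/def2-SVP. By bond order, at the transition state of the 2-furyl member, C3-C9 and C6-C8 are about equally far along. Across the pair, the two members are about the same in the mean share of their change in bond order that the two forming bonds have made and the synchronicity, all at the transition state. How far along the path do the two saddle points stand? In the calculation, the transition state is early in both members.

The step ends at the two bicyclic products, and there the reaction energy in electronic energy between the separate, relaxed molecules of the two sides at ωB97M-V/def2-TZVP//B3LYP-D3(BJ)/def2-SVP in the gas phase for the hydrogen member, -39.2 kcal/mol, is higher than that for the 2-furyl member, -41.7 kcal/mol.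

Does the C6-C8 distance at the transition state go along with the barrier in this pair?

In this pair the lower barrier in electronic energy above the separated molecules at ωB97M-V/def2-TZVP//B3LYP-D3(BJ)/def2-SVP in the gas phase goes with the longer C6-C8 distance at the transition state.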